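`Cl[C@H:4]1[CH2:8][C@H:9]2[CH:7]=[CH:2][C@@H:10]1[CH:5]=[CH:11]2>>Cl[CH:4]=[CH2:8].[cH:9]1[cH:7][cH:2][cH:10][cH:5][cH:11]1`

`O=C(C(F)(F)F)[C@@H:4]1[CH2:8][C@@H:9]2[CH:7]=[CH:2][C@H:10]1[CH:5]=[CH:11]2>>O=C(C(F)(F)F)[CH:4]=[CH2:8].[cH:9]1[cH:7][cH:2][cH:10][cH:5][cH:11]1`

Read from left to right, both reactions drawn here are of one class: each is a retro-Diels-Alder loss of an alkene from a bicyclooctadiene to an arene.

In both reactions the same bicyclooctadiene core reacts, and the labels run alike. The bridgehead atoms C9 and C10 are linked by three bridges: C8 and C4, which are saturated; C7 and C2, joined by a double bond; and C11 and C5, also joined by a double bond. C8 is a methylene carbon bonded to C9, and C4 is bonded to C10 and to C8. Two bonds break in each reaction, C9-C8 and C10-C4, and no bond forms between atoms that were apart in the reactant. C4-C8 rises to a double bond. The atoms C9, C7, C2, C10, C5 and C11 stay in one six-membered ring, which becomes the benzene ring of the product `c1ccccc1` in both reactions. The one change lies on C4, an atom that loses a bond in the reaction: the chloro member bears a chlorine atom there, and the trifluoroacetyl member bears a carbonyl carbon whose other substituent is a trifluoromethyl group. The second product of the chloro member is chloroethene, `[CH2:8]=[CH:4]Cl`, and that of the trifluoroacetyl member is the alkene `[CH2:8]=[CH:4]C(=O)C(F)(F)F`, with the carbonyl group on C4 of the new double bond.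

No lower barrier is named where the two lie within 1.0 kcal/mol; the numbers compared are barriers at B3LYP-D3(BJ)/def2-SVP in the gas phase; no structure is optimised anew for the other kind of energy: geometries and harmonic frequencies are those of B3LYP-D3(BJ)/def2-SVP; the zero of both barriers is the reactant at its lowest located minimum; the free energies are for 298.15 K, each molecule taken as an ideal gas at 1 atm.

In electronic energy the calculation gives 30.7 kcal/mol for the chloro member and 18.2 kcal/mol for the trifluoroacetyl member, a gap of 12.5 kcal/mol with the trifluoroacetyl member as the lower.

For the chloro member the barrier in free energy is 27.7 kcal/mol, for the trifluoroacetyl member it is 16.0 kcal/mol: the trifluoroacetyl member has the lower barrier, by 11.7 kcal/mol.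

Going from electronic energy to free energy, the barrier of the chloro member moves by -3.0 kcal/mol, that of the trifluoroacetyl member by -2.2 kcal/mol; with its sign, as the trifluoroacetyl member's barrier less the chloro member's, the gap reads -12.5 kcal/mol and then -11.7 kcal/mol: a move of 0.8 kcal/mol.

Over 130 counted pairs, made of 110 reactions of this class, the sizes of the moves have these medians: 2.9 kcal/mol for a barrier, 0.2 kcal/mol for a gap; for eight of ten gaps the move is 0.6 kcal/mol or less; where the gap is called in electronic energy, in 61 pairs, the order holds in free energy in 60, turns in none and is too close to call in 1; this pair is among those counted.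

If a further pair of this class is in question, carry the gap over from electronic energy to free energy unchanged and allow 0.6 kcal/mol, which covers eight cases of ten; against a gap's 0.2 kcal/mol, a barrier's own median move is 2.9 kcal/mol: twice as much or more; these numbers leave aside how near the harmonic treatment comes to the truth.

This pair's own move of the gap, 0.8 kcal/mol, lies beyond the 0.6 kcal/mol that covers eight cases of ten; the order of the two holds, with the trifluoroacetyl member the lower in electronic energy as in free energy.

How often such an estimate holds was counted on some computed cases of the class; for further cases it may hold less often.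

On the same geometries the more reliable ωB97M-V/def2-TZVP gives electronic barriers of 37.6 kcal/mol for the chloro member and 26.8 kcal/mol for the trifluoroacetyl member.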